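As drawn, the reactant `CN1C[N:2](C)[CH:7]([OH:4])C1` is a five-membered ring that holds two nitrogen atoms, each bearing a methyl group. C7 is a ring carbon with four different neighbours: the hydroxyl oxygen O4, the hydrogen H7, the ring nitrogen N2 and a ring methylene group. N2 in turn is joined to its methyl group and to the methylene that bridges the two nitrogens. In the product `[H]/[O+:4]=[C-:7]\CN(C)C[NH:2]C` the ring is open. C7-N2 breaks, C7-H7 breaks, and N2-H7 forms, so that H7 ends as an amine hydrogen while C7 keeps only two neighbours, O4 and the methylene carbon, and is drawn with a formal negative charge next to a positively charged O4. The three reacting atoms C7, N2 and H7 make up a three-membered ring at the transition state.

What would one expect from these structures alone? The forecaster reasoned that the oxygen lone pair could push toward C7 as the nitrogen leaves, so that stretching of the carbon-nitrogen bond should be the leading motion. It reasoned that the hydrogen would find a workable route to nitrogen only once that bond had been substantially broken. The path was therefore expected to separate into a cleavage stage and a hydrogen-migration stage. The forecaster argued that a carbene-like product should lie high in energy, and it expected a transition state close to the product in character. For the barrier, the forecaster judged that fission of one bond coupled to a hydrogen shift should be costly, with partial repayment expected from the new bond to nitrogen and from oxygen donation.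

Two conventions are needed for the path itself. On energies, barriers are counted from the minimum at the reactant end of the path; unless something else is named they are given in electronic energy, in the gas phase, at B3LYP-D3(BJ)/def2-SVP. On bonding, by bond order is meant the Wiberg bond order in the IAO basis.

The top of the path is the natural place to begin, and the calculation gives a barrier of 75.3 kcal/mol in electronic energy above the minimum at the reactant end of the path at B3LYP-D3(BJ)/def2-SVP in the gas phase. On the same geometries the calculation gives a barrier of 81.3 kcal/mol in electronic energy above the minimum at the reactant end of the path at ωB97M-V/def2-TZVP//B3LYP-D3(BJ)/def2-SVP in the gas phase. Regarding the height, the blind forecast of 52.0 kcal/mol for the barrier in electronic energy above the minimum at the reactant end of the path at B3LYP-D3(BJ)/def2-SVP in the gas phase came out 23.3 kcal/mol too low.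

Where along the bond changes does this maximum stand? According to the calculation, the transition state comes at 43% of the stretch of the path in which the bonds change. On its character, the blind forecast that the transition state would be late does not hold: judged by how far the bond changes have come, the transition state is central.

Beyond the maximum, the thing to look at is where H7 stands between its two partners and how wide the gap between C7 and N2 has become. The calculation shows that at 51% of the stretch of the path in which the bonds change the electronic energy at B3LYP-D3(BJ)/def2-SVP in the gas phase is 71.4 kcal/mol above the minimum at the reactant end of the path, with N2-H7 at 1.06 Å (bond order 0.68), C7-H7 at 1.54 Å (0.22), C7-N2 at 2.24 Å (0.35).

The midpoints of the individual bonds speak to the sequence. In the calculation C7-N2 is half changed at 43% of the stretch of the path in which the bonds change, and N2-H7 is half changed at 44% of that stretch. For the bond from carbon to hydrogen, C7-H7 is half changed at 44% of that stretch. On the sequence, the blind forecast that C7-N2 would change before N2-H7 along the path stays open: the calculation does not settle it. On the shape of the path, the forecast that the path would run in two stages does not hold: the path runs in one stage.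

What remains is the product end, where the question is how much contact is left between C7 and the two atoms it has given up, and at what energy the open chain stands. The calculation gives the result that at 99% of the stretch of the path in which the bonds change the electronic energy at B3LYP-D3(BJ)/def2-SVP in the gas phase is 64.3 kcal/mol above the minimum at the reactant end of the path, with N2-H7 at 1.03 Å (bond order 0.85), C7-H7 at 2.14 Å (0.06), C7-N2 at 2.73 Å (0.10).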